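The question is which bonds change in the step `CC(=O)O[C@H]1C(C)(C)[C@@H:4]2[CH:8]=[CH:9][C@H:3]1[C:5](=O)[O:6]2>>O=[C:5]=[O:6].CC(=O)O[C@H]1C(C)(C)[CH:4]=[CH:8][CH:9]=[CH:3]1` and how high its barrier is.

Two bonds have to break, C3-C5 and C4-O6, and no bond forms between atoms that were unconnected. C3-C9 rises to a double bond, C8-C4 rises to a double bond and O6-C5 rises to a double bond, while C9-C8 drops to a single bond.

The reactant `CC(=O)O[C@@H]1[C@H:3]2[CH:9]=[CH:8][C@H:4]([O:6][C:5]2=O)C1(C)C` is a bicycle. Its carbocycle has six members: C3, C9, C8, C4, a carbon with two methyl groups and a carbon with an acetate ester. C9-C8 is the double bond of this carbocycle. A lactone bridge spans C3 and C4: C3 carries the carbonyl carbon C5, and C4 carries the ring oxygen O6, which is bonded to C5. C3 is joined to C9 and C4 to C8, so each bridgehead stands next to one alkene carbon.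

Cutting C3-C5 and C4-O6 frees the bridge as one unit: C5, O6 and the carbonyl oxygen leave as `O=[C:5]=[O:6]`, carbon dioxide, in which C5 has double bonds to both oxygens. The carbocycle remains as `CC(=O)O[C@@H]1[CH:3]=[CH:9][CH:8]=[CH:4]C1(C)C`, a cyclohexadiene; its double bonds are C3-C9 and C8-C4, linked by the single bond C9-C8. The electron bookkeeping closes: the pair of C3-C5 ends up in C3-C9, the second pair of C9-C8 ends up in C8-C4, and the pair of C4-O6 ends up in O6-C5. The carbon with the two methyl groups and the carbon with the acetate ester keep all their bonds. No hydrogen moves, and neither the reactant nor the products carry a formal charge.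

Energies are electronic, at B3LYP-D3(BJ)/def2-SVP; the barrier is counted from the minimum at the reactant end of the path; each number in a solvent rests on single points at the gas-phase geometries and is set against the gas phase; 0.5 kcal/mol or less counts as about the same. For the loss of carbon dioxide from the bicycle, the calculation finds a barrier of 31.7 kcal/mol in the gas phase. In acetonitrile the conductor-like model lowers the barrier by 1.8 kcal/mol and SMD lowers it by 1.4 kcal/mol. In toluene the conductor-like model lowers the barrier by 0.9 kcal/mol and SMD lowers it by 0.6 kcal/mol. Acetonitrile leaves the barrier 0.9 kcal/mol below where toluene leaves it, both in the conductor-like model. The charges are IAO charges. The labelled atoms are the bridgehead carbons C3 and C4, the alkene carbons C8 and C9, and the carbonyl carbon C5 and ring oxygen O6 of the lactone bridge; at them C3-C5 and C4-O6 break, C3-C9, C8-C4 and O6-C5 rise to double bonds, and C9-C8 drops to a single bond. Signs aside, the labelled atoms bear about as much charge at the transition state as at the reactant end of the path. In every 100 steps computed alike whose labelled atoms bear about as much charge, signs aside, at the transition state, acetonitrile in the conductor-like model lowers the barrier in 47, raises it in 18 and leaves it about the same in 35: this step belongs to the 47 with the lower barrier; in SMD acetonitrile lowers this step's barrier. This step's gas-phase barrier is better taken from ωB97M-V/def2-TZVP, which on the same geometries gives 38.7 kcal/mol.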